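Groups first, read off the drawing: `F[C:4](=[CH2:3])[CH:2]=[O:1].CO[C:5](OC)=[CH2:7]>>CO[C:5]1(OC)[CH2:3][C:4](F)=[CH:2][O:1][CH2:7]1`. One fluorine sits on C4, two methoxy groups sit on C5, and C3 and C7 are plain methylene ends. As drawn, from left to right, this step is a hetero-Diels-Alder reaction of a heterodiene with an alkene.

The left-hand molecule is a three-carbon aldehyde. C2 is the aldehyde carbon, with one hydrogen and a double bond to O1. Its neighbour C4 holds the fluorine and a double bond to the methylene end C3. That gives a chain of four atoms, O1, C2, C4, C3, with two double bonds joined by the single bond C4-C2. The right-hand molecule is an alkene: C5 holds both methoxy groups, each through its oxygen, and C7 is the methylene end with two hydrogens.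

Each end of the chain meets one alkene carbon. Two bonds form. C3-C5 is a new bond between the methylene end of the aldehyde and the carbon with the methoxy groups. O1-C7 is a new bond between the aldehyde oxygen and the methylene end of the alkene. Along the chain, C4-C2 rises to a double bond, C3-C4 drops to a single bond and C2-O1 drops to a single bond. C5-C7 drops to a single bond as well.

New in the product is a six-membered ring of five carbons and one oxygen. O1 now bears two carbons, C4 keeps its fluorine on the ring double bond, and C5 bears both methoxy groups between two ring methylene groups.

Barriers from the separated molecules, in electronic energy, in the gas phase, on geometries optimised at B3LYP-D3(BJ)/def2-SVP. -8.3 kcal/mol: by so much this step's barrier moves from B3LYP/def2-SVP, 37.4 kcal/mol, to B3LYP-D3(BJ)/def2-SVP, 29.1 kcal/mol. In its class, 153 steps computed alike, the same change comes to -7.4 kcal/mol in the median and to between -8.5 kcal/mol and -6.5 kcal/mol in eight of ten: this step lies inside that span. Add the class's median to a barrier at B3LYP/def2-SVP: in eight of ten or more of these steps the sum lay within 1.1 kcal/mol of the barrier at B3LYP-D3(BJ)/def2-SVP; on a next step of the class allow for as much. Tried on this step: 30.0 kcal/mol expected, 29.1 kcal/mol found at B3LYP-D3(BJ)/def2-SVP: off by 0.9 kcal/mol, inside the allowance. B3LYP-D3(BJ)/def2-SVP puts this step's barrier too low: on the same geometries ωB97M-V/def2-TZVP gives 38.0 kcal/mol.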